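`C[SiH:3](C)[CH2:4][CH:7]=[O:5]>>C[SiH:3](C)[O:5][CH:7]=[CH2:4]`

`COC(=O)C[C:7](=[O:5])[CH2:4][SiH:3](C)C>>COC(=O)C[C:7]([O:5][SiH:3](C)C)=[CH2:4]`

Taken from left to right as drawn, the one reaction is a 1,3-shift of a silyl group from carbon to oxygen and so is the other.

Both reactions share one reacting core, under the same labels: Si3, which carries two methyl groups and a hydrogen, then C4, C7 and O5. Left-hand side, in both: Si3 is bonded to the methylene carbon C4, C4 to the carbonyl carbon C7, and C7 to O5 by a double bond. Right-hand side, in both: a silyl enol ether, with C4 as a terminal methylene. Bond changes, the same for both: Si3-O5 is the new bond, and Si3-C4 is lost. C4-C7 rises to a double bond, and C7-O5 drops to a single bond.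

The one changed group is the one on C7. In the hydrogen member it is a hydrogen atom, and the left-hand side is an aldehyde. In the (methoxycarbonyl)methyl member it is a methylene carbon bearing a methyl ester group, and the left-hand side is a ketone. On both sides of each reaction the group sits directly on C7, an atom whose bonds change. On the left, C7 is the carbonyl carbon. On the right, it is the inner carbon of the carbon-carbon double bond and carries O5. In the (methoxycarbonyl)methyl member, the ester carbonyl carbon stands one carbon away from C7.

The four numbers rest on the structures optimised at B3LYP-D3(BJ)/def2-SVP, on which the harmonic frequencies are computed at the same level; one definition serves both members: right-hand side less left-hand side, taken between the reactant and the product, each at its lowest located minimum; what is compared throughout is the reaction energy at B3LYP-D3(BJ)/def2-SVP in the gas phase; reaction energies are ranked with their signs, the more negative being the lower, and not ranked at 1.0 kcal/mol or less apart; each free energy is that of ideal gases at 1 atm and 298.15 K. The hydrogen member's reaction energy in electronic energy amounts to -9.5 kcal/mol, the (methoxycarbonyl)methyl member's to -6.6 kcal/mol; the two differ by 2.9 kcal/mol, with the hydrogen member the lower. In free energy the reaction energy of the hydrogen member is -8.8 kcal/mol and that of the (methoxycarbonyl)methyl member -6.2 kcal/mol; the difference comes to 2.6 kcal/mol, and the lower value belongs to the hydrogen member. Run the (methoxycarbonyl)methyl member's reaction forwards and the hydrogen member's backwards, on paper: the energy of that exchange is the (methoxycarbonyl)methyl member's reaction energy less the hydrogen member's. Between electronic energy and free energy the shifts in reaction energy are +0.7 kcal/mol for the hydrogen member, +0.4 kcal/mol for the (methoxycarbonyl)methyl member: the difference goes from +2.9 kcal/mol to +2.6 kcal/mol, a change of 0.3 kcal/mol. From 185 reactions of this class 196 pairs were formed and counted: a reaction energy shifts by 0.5 kcal/mol in the median, a difference by 0.6 kcal/mol (sizes only); eight in ten differences change by 1.2 kcal/mol at most; ranking is possible in electronic energy for 145 pairs: in free energy the ranking comes out the same in 136, opposite in none, too close to call in 9; that count includes this pair. Given a further pair from this class, take the difference in free energy to be its value in electronic energy: within 1.2 kcal/mol of that value eight times out of ten; the ranking is kept in 136 of 145 ranked pairs; for a single reaction energy the median shift, 0.5 kcal/mol, is not above the 0.6 kcal/mol by which a difference changes; agreement between the two settings is counted; the accuracy of the harmonic treatment is a separate matter. Held against that rule, this pair's difference changes by 0.3 kcal/mol, within the rule's 1.2 kcal/mol; in electronic energy as in free energy, the lower reaction energy belongs to the hydrogen member.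

How often such an estimate holds was counted on some computed cases of the class; for further cases it may hold less often.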